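The oxazol-2-yl member: `C[B:5](C)[O:7][CH:2]=[CH2:6].c1coc(C[CH:8]=[O:1])n1>>C[B:5](C)[O:1][C@@H:8](Cc1ncco1)[CH2:6][CH:2]=[O:7]`. The 3-furyl member: `C[B:5](C)[O:7][CH:2]=[CH2:6].c1cc(C[CH:8]=[O:1])co1>>C[B:5](C)[O:1][C@H:8](Cc1ccoc1)[CH2:6][CH:2]=[O:7]`. The pair shown is made of two reactions of a single class: each time, from left to right as drawn, an aldol addition of a boron enolate to an aldehyde over a ring of six in which boron passes from the enolate's oxygen to the aldehyde's.

Both members have the same boron enolate on the left-hand side: B5 bears two methyl groups and O7, O7 is joined to C2, and C2 is double-bonded to the methylene end C6. Beside it stands an aldehyde, whose carbonyl carbon C8 is double-bonded to O1 and bonded to a methylene carbon that carries a five-membered ring. The right-hand side of each member is one molecule. Two bonds form, C6-C8 and B5-O1, and O7-B5 breaks. C2-O7 rises to a double bond, which gives an aldehyde group at C2, while C6-C2 and O1-C8 each drop to a single bond. The one group changed is the five-membered ring. In the oxazol-2-yl member it holds oxygen and nitrogen and is attached through the carbon between them; in the 3-furyl member it holds one oxygen and is attached through a carbon with no bond to that oxygen. On the left-hand side the group stands on neither C8 nor C6: the methylene carbon lies between it and C8. On the right-hand side the same methylene carbon separates it from C8, which now bears O1 and C6.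

For both members the reaction energy is taken between the separate, relaxed molecules of the two sides, right-hand side less left-hand side; the same structures, those optimised at B3LYP-D3(BJ)/def2-SVP, are used at both levels; only the level changes; the reaction energies stay electronic and in the gas phase; which member has the lower, that is the more negative, reaction energy is said only for differences above 1.0 kcal/mol. Taken at B3LYP/def2-SVP, the reaction energy is -23.4 kcal/mol in the oxazol-2-yl member's case and -22.2 kcal/mol in the 3-furyl member's; the difference comes to 1.2 kcal/mol, and the lower value belongs to the oxazol-2-yl member. The oxazol-2-yl member's reaction energy at B3LYP-D3(BJ)/def2-SVP amounts to -30.8 kcal/mol, the 3-furyl member's to -30.5 kcal/mol; neither is named as the lower, since 0.3 kcal/mol is too close to call. On paper, the 3-furyl member's reaction forwards and the oxazol-2-yl member's backwards add up to an exchange, whose energy is the 3-furyl member's reaction energy less the oxazol-2-yl member's. As the level changes, the oxazol-2-yl member's reaction energy shifts by -7.4 kcal/mol, the 3-furyl member's by -8.3 kcal/mol; the difference reads +1.2 kcal/mol at B3LYP/def2-SVP and +0.3 kcal/mol at B3LYP-D3(BJ)/def2-SVP and so changes by 0.9 kcal/mol. For 43 counted pairs from 38 reactions of the class, a pair's difference changes by a median of 0.7 kcal/mol, against 4.1 kcal/mol for a reaction energy alone, both as sizes; in eight pairs out of ten the change is 1.6 kcal/mol or less; ranking is possible at B3LYP/def2-SVP for 34 pairs: at B3LYP-D3(BJ)/def2-SVP the ranking comes out the same in 29, opposite in none, too close to call in 5; the pairs counted for the class include this pair. In the case of one more pair from this class, the difference at B3LYP/def2-SVP serves as the estimate at B3LYP-D3(BJ)/def2-SVP, to within 1.6 kcal/mol eight times out of ten; the lower member stays the lower in 29 of 34 pairs that can be ranked; a difference changes by 0.7 kcal/mol in the median, a reaction energy on its own shifts by 4.1 kcal/mol: at least twice as much; the 1.6 kcal/mol reflects how the differences scatter, not how accurate either level is. For this pair the rule is off by 0.9 kcal/mol, a miss within the 1.6 kcal/mol that covers eight pairs in ten; the ranking that can be given at B3LYP/def2-SVP, with the oxazol-2-yl member lower, is too close to call at B3LYP-D3(BJ)/def2-SVP.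

How often such an estimate holds was counted on some computed cases of the class; for further cases it may hold less often.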